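`CCc1ccc[c:5](-[c:1]2[n:4][o:8][c:9](=O)[o:7]2)c1`

The bonds at issue are C5-N4, C5-C1, N4-O8 and C9-O7, in the reaction `CCc1ccc[c:5](-[c:1]2[n:4][o:8][c:9](=O)[o:7]2)c1>>CCc1ccc[c:5]([N:4]=[C:1]=[O:7])c1.O=[C:9]=[O:8]`. As drawn, from left to right, this step is a loss of carbon dioxide from a dioxazolone to an isocyanate (the Lossen type).

On the left stands one molecule, the dioxazolone, whose five-membered ring holds one nitrogen, two oxygens and two carbons. In that ring, C1 is bonded to N4 and O7, N4 to O8, and both O7 and O8 to C9, which also bears a carbonyl oxygen outside the ring. C1 carries a benzene ring through C5, and an ethyl group stands on that benzene ring, meta to C5. On the right stand two molecules. One is the isocyanate, in which C5 bears N4 and two double bonds link N4, C1 and O7 in a chain. The other is carbon dioxide, made up of C9, O8 and the carbonyl oxygen. C5-N4 is the new bond. C5-C1, N4-O8 and C9-O7 are lost. C1-O7 rises to a double bond. O8-C9 rises to a double bond. C5 is a carbon of the benzene ring and N4 is a nitrogen, and neither bears a hydrogen on either side of the step.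

Electronic energies in the gas phase are used throughout; one set of geometries, optimised at B3LYP-D3(BJ)/def2-SVP, serves both levels; reaction energies are differences between the separate, relaxed molecules of the two sides. This step's reaction energy is -40.7 kcal/mol at B3LYP-D3(BJ)/def2-SVP and -37.7 kcal/mol at ωB97M-V/def2-TZVP; the shift is +3.0 kcal/mol. In this class, with 256 steps counted, the median shift is +3.1 kcal/mol and eight of ten fall between +2.8 kcal/mol and +3.5 kcal/mol; this step is among those counted and lies inside that span. For a further step of this class, add 3.1 kcal/mol to the value at B3LYP-D3(BJ)/def2-SVP, and the result estimates its reaction energy at ωB97M-V/def2-TZVP, give or take 0.4 kcal/mol, as far as that span reaches from the median; such a margin covers the move from one level to the other and says nothing of the error left at the second. Worked on this step, -40.7 kcal/mol plus 3.1 kcal/mol makes -37.6 kcal/mol; the calculation at ωB97M-V/def2-TZVP has -37.7 kcal/mol, a gap of 0.1 kcal/mol, inside the margin.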